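`[C-:4]#[O+:3].C[N:8](N)[C:1]#N`

Take the bonds C4-C1, N8-C4 and N8-C1: which of them have to be made, and which broken? You can read that off the reaction as drawn: `[C-:4]#[O+:3].C[N:8](N)[C:1]#N>>C[N:8](N)[C:4](=[O:3])[C:1]#N`. A class here gathers steps in which the same bonds change; in this step a carbon-carbon bond forms, a carbon-nitrogen bond forms, a carbon-nitrogen bond breaks and a carbon-oxygen triple bond becomes a double bond; its fellow members are steps that start from two molecules, from a public data set, recomputed here. Membership goes by the changing bonds and by which of them share an atom, not by what else the molecules bear; the largest member has 10 non-hydrogen atoms.

Now look at the two molecules. What is the small one? It is carbon monoxide: C4 and O3 are joined by a triple bond, with the formal negative charge on C4 and the formal positive charge on O3. And the other one? Its centre is N8, which bears three groups: a methyl group, an amino group and a cyano group, attached through its carbon C1. You have two molecules going in and one coming out.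

What has to happen at these atoms? N8-C1 breaks. C4-C1 forms, and N8-C4 forms, which makes two new bonds at C4. C4-O3 drops to a double bond. Where do the reacting atoms meet? At the saddle point, C4, C1 and N8 form a ring of three atoms, and O3 lies outside it. What is new in the product? C4 is now a carbonyl carbon that bears O3, N8 and the cyano carbon C1, and the two formal charges are gone.

The two barriers told here count from the separated molecules; in this class two molecules meet at the saddle point; all at B3LYP-D3(BJ)/def2-SVP, geometries and harmonic frequencies too, as ideal gases at 298.15 K and 1 atm each. Zero-point energy, thermal enthalpy and entropy all change on the way up; the first two changes, and minus the temperature times the third, make the electronic barrier a free energy of activation. This step's barrier goes from 55.2 kcal/mol in electronic energy to 65.5 kcal/mol in free energy: by +10.3 kcal/mol. Two molecules become one unit at the saddle point, so free motion turns into vibration: the entropy term alone comes to +10.9 kcal/mol. +10.5 kcal/mol is the median correction over 66 of the class's steps, and +9.5 kcal/mol to +11.4 kcal/mol holds four in five of them; the step told here lies inside that range. An estimate for a further step of the class: its electronic barrier and 10.5 kcal/mol on top, give or take 1.0 kcal/mol; at least four counted steps in five bear that out. Tried on this step: 55.2 kcal/mol and 10.5 kcal/mol add up to 65.7 kcal/mol; the calculation gives 65.5 kcal/mol: 0.2 kcal/mol off, inside the margin. On the same geometries the more reliable ωB97M-V/def2-TZVP gives this step an electronic barrier of 64.4 kcal/mol.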